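The bonds to make and break are marked by the atom labels of `N#C[C:1]1=[C:5](C#N)[C@H:3]2[CH2:4][CH2:8][C@@H:10]1[CH:11]=[C:2]2c1ccccc1F>>N#C[c:1]1[c:5](C#N)[cH:3][c:2](-c2ccccc2F)[cH:11][cH:10]1.[CH2:4]=[CH2:8]`. As drawn, from left to right, this step is a retro-Diels-Alder loss of an alkene from a bicyclooctadiene to an arene. The reactant `N#C[C:5]1=[C:1](C#N)[C@H:10]2[CH:11]=[C:2](c3ccccc3F)[C@@H:3]1[CH2:4][CH2:8]2` has two bridgehead carbons, C3 and C10, each bearing one hydrogen, and three bridges run between them. One bridge is the pair C5 and C1, joined by a double bond, and each of these two atoms bears a cyano group; C5 is attached to C3, and C1 to C10. The second bridge is the pair C2 and C11, also joined by a double bond. C2 is attached to C3 and carries the phenyl ring with its ortho fluorine, while C11 is attached to C10 and bears one hydrogen. The third bridge is the saturated pair C4 and C8, two methylene carbons, with C4 on C3 and C8 on C10. Any two of the bridges, with the bridgeheads, make a six-membered ring. Both bridgeheads are stereocentres as drawn.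

Two single bonds break, C3-C4 and C10-C8, and no new bond forms between atoms that were apart in the reactant. C8-C4 rises to a double bond, and that pair leaves as ethene, `C=C`. C3-C5, C3-C2, C1-C10 and C10-C11 each gain double-bond character. C5-C1 and C11-C2 are double bonds as drawn in the reactant and bonds of the arene ring in the product. The cyano groups and the fluorophenyl group keep their attachments throughout. New in `N#C[c:1]1[cH:10][cH:11][c:2](-c2ccccc2F)[cH:3][c:5]1C#N` is the benzene ring through C1, C5, C3, C2, C11 and C10, with its two cyano groups on neighbouring carbons, the fluorophenyl group on C2, and one hydrogen each on C3, C11 and C10.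

B3LYP-D3(BJ)/def2-SVP, gas phase, for energies, geometries and harmonic frequencies alike; in this class one molecule passes through the saddle point, and both barriers count from the reactant at its lowest located minimum. The energy that vibrations keep at absolute zero, the zero-point energy, differs between starting point and saddle point: that difference is added. This reaction's barrier: 31.6 kcal/mol in electronic energy, 28.6 kcal/mol with zero-point energy; the correction is -3.0 kcal/mol. 113 reactions counted for the class: a median correction of -2.7 kcal/mol, four in five between -3.0 kcal/mol and -2.5 kcal/mol. A margin of 0.3 kcal/mol around the electronic barrier less 2.7 kcal/mol took in at least four in five of these reactions: keep it for a further reaction. For this reaction the median correction gives 28.9 kcal/mol, the computed barrier 28.6 kcal/mol: a gap of 0.3 kcal/mol, inside the margin.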